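Let us start with the ring of eight reacting atoms at the saddle point of this step, `C[NH:7][C:1]#[N:2].C[CH:8](C)[CH2:5][OH:11]>>C[CH2:8]C.[O:11]=[CH2:5].C[N:7]=[C:1]=[NH:2]`. We walk round it on the board: C8, H7, N7, C1, N2, H11, O11, C5, and back to C8.

Two molecules stand on the left and three on the right. H7 passes from N7 to C8, so N7-H7 breaks and C8-H7 forms. H11 passes from O11 to N2, so O11-H11 breaks and H11-N2 forms. C8-C5 breaks as well, and C5 leaves with O11 as C5-O11 rises to a double bond. On the other molecule, N7-C1 rises to a double bond, and C1-N2 is drawn triple on the left and double on the right. Counting on the board, three bonds break and two form.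

What does it cost to reach this saddle point? And how far apart do the answers stand from one level to another? The saddle point and the minima on both sides are optimised at B3LYP-D3(BJ)/def2-SVP, and every other level we write up is a single point on those geometries. For the energies, the level is B3LYP-D3(BJ)/def2-SVP in the gas phase and the energies are given in electronic energy, unless something else is named; a barrier is counted from the separated molecules. We begin at the geometry's own level, where the calculation gives a barrier of 62.3 kcal/mol in electronic energy above the separated molecules at B3LYP-D3(BJ)/def2-SVP in the gas phase.

We go on along the board, one line at a time. Here we write down a barrier of 69.1 kcal/mol in electronic energy above the separated molecules at B3LYP/def2-SVP//B3LYP-D3(BJ)/def2-SVP in the gas phase. The next entry is a barrier of 70.6 kcal/mol in electronic energy above the separated molecules at M06-2X/def2-TZVP//B3LYP-D3(BJ)/def2-SVP in the gas phase. Beside it stands a barrier of 71.5 kcal/mol in electronic energy above the separated molecules at ωB97M-V/def2-TZVP//B3LYP-D3(BJ)/def2-SVP in the gas phase.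

Now the two sides of the equation. We start from a reaction energy of 18.7 kcal/mol in electronic energy between the separate, relaxed molecules of the two sides at B3LYP-D3(BJ)/def2-SVP in the gas phase. Next on the board comes a reaction energy of 14.8 kcal/mol in electronic energy between the separate, relaxed molecules of the two sides at B3LYP/def2-SVP//B3LYP-D3(BJ)/def2-SVP in the gas phase. For the two remaining levels, we have a reaction energy of 23.4 kcal/mol in electronic energy between the separate, relaxed molecules of the two sides at M06-2X/def2-TZVP//B3LYP-D3(BJ)/def2-SVP in the gas phase. Its neighbour is a reaction energy of 22.0 kcal/mol in electronic energy between the separate, relaxed molecules of the two sides at ωB97M-V/def2-TZVP//B3LYP-D3(BJ)/def2-SVP in the gas phase.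

What separates the barriers, line by line? We take the dispersion term on its own. At B3LYP-D3(BJ)/def2-SVP, in electronic energy, the D3(BJ) dispersion term lowers the barrier, counted from the separated molecules, by 6.9 kcal/mol. Two more lines stand on the board. Going from B3LYP-D3(BJ)/def2-SVP to M06-2X/def2-TZVP//B3LYP-D3(BJ)/def2-SVP, in electronic energy in the gas phase, raises the barrier, counted from the separated molecules, by 8.4 kcal/mol. For the remaining level, going from B3LYP-D3(BJ)/def2-SVP to ωB97M-V/def2-TZVP//B3LYP-D3(BJ)/def2-SVP, in electronic energy in the gas phase, raises the barrier, counted from the separated molecules, by 9.3 kcal/mol.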